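What bonds change in the step `COC(=O)[C:5]#[N+:6][N-:2]C.C1[CH:4]=[CH:9]1>>COC(=O)[C:5]1=[N:6][N:2](C)[C@@H:9]2C[C@H:4]12`, and what barrier does the calculation give for it?

C5-C4 and N2-C9 are the two bonds to be made, and none has to be broken outright. As drawn, from left to right, this step is a 1,3-dipolar cycloaddition of a nitrile imine to an alkene.

One molecule, `C[N-:2][N+:6]#[C:5]C(=O)OC`, offers a chain of three reacting atoms: C5, N6 and N2. C5 is joined to N6 by a triple bond, N6 carries the formal positive charge, and N2, bonded to N6 by a single bond, carries the formal negative charge. C5 bears a methyl ester group through its carbonyl carbon, N2 bears a methyl group, and N6 bears no substituent. The other molecule, `[CH:9]1=[CH:4]C1`, is cyclopropene: a three-membered ring in which C4 and C9 are joined by the double bond and the third ring atom is a methylene carbon. C4 and C9 each carry one hydrogen, which leaves the two alkene carbons with identical groups as drawn.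

C5, the carbon end of the dipole, meets C4; N2, the nitrogen end, meets C9. At the saddle point the reacting atoms form a ring of five atoms. In the same step C5-N6 becomes a double bond and C4-C9 drops to a single bond. N2-N6 is drawn as a single bond on each side of the arrow, and the formal charges on N6 and N2 are gone from the product. What is new in the product, `COC(=O)[C:5]1=[N:6][N:2](C)[C@@H:9]2C[C@H:4]12`, is a five-membered ring of C5, N6, N2, C9 and C4, fused to the three-membered ring along C4-C9. In it C5 carries the ester group and a double bond to N6, while N2 carries three single bonds, to its methyl group, N6 and C9.

Barriers from the complex of the two partners, in electronic energy, in the gas phase, on geometries optimised at B3LYP-D3(BJ)/def2-SVP. The barriers here count from the complex to which the two molecules first bind: at B3LYP-D3(BJ)/def2-SVP it lies 4.8 kcal/mol below them, and from them the barrier would read -1.3 kcal/mol, a negative number. One caution: in a basis of this size each partner borrows the other's basis functions once the two are close, which lowers the complex and the transition state by a few kcal/mol against the separated molecules (basis-set superposition). +1.0 kcal/mol: by so much this step's barrier moves from B3LYP-D3(BJ)/def2-SVP, 3.5 kcal/mol, to B3LYP-D3(BJ)/def2-TZVP, 4.5 kcal/mol. Over 285 steps of the class, computed alike, that change has a median of +0.7 kcal/mol; its middle eight tenths run from +0.1 kcal/mol to +1.5 kcal/mol: this step lies inside that span. The barrier at B3LYP-D3(BJ)/def2-SVP with the class's median added came within 0.8 kcal/mol of the barrier at B3LYP-D3(BJ)/def2-TZVP in eight of ten or more of these steps: allow for as much on a next step of the class. For this step the sum is 4.2 kcal/mol and the barrier at B3LYP-D3(BJ)/def2-TZVP 4.5 kcal/mol: 0.3 kcal/mol apart, within the allowance; taken as it is, the barrier at B3LYP-D3(BJ)/def2-SVP misses that at B3LYP-D3(BJ)/def2-TZVP by 1.0 kcal/mol; this step is one of the 285 steps counted.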